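`C/[CH:7]=[N+:3](/C)[O-:2].COC(=O)OC[C:1]#[CH:8]>>COC(=O)OC[C:1]1=[CH:8][C@H:7](C)[N:3](C)[O:2]1`

`C/[CH:7]=[N+:3](/C)[O-:2].CCOC[C:1]#[CH:8]>>CCOC[C:1]1=[CH:8][C@@H:7](C)[N:3](C)[O:2]1`

Read from left to right, both reactions drawn here are of one class: each is a 1,3-dipolar cycloaddition of a nitrone to an alkyne.

The methoxycarbonyloxy member and the ethoxy member share one nitrone, in which O2 is singly bonded to N3 and N3 is doubly bonded to C7. N3 carries a formal positive charge and a methyl group, O2 carries a formal negative charge, and C7 carries a hydrogen and a methyl group. Each member also has a terminal alkyne: C8 is the open end and bears a hydrogen, and C1 is the inner end and bears a methylene group. In both reactions, two bonds form, C7-C8 and O2-C1, and no bond breaks as drawn. C7-N3 drops to a single bond, and C8-C1, a triple bond in the alkyne, is a double bond in the product. The one group that differs is attached to that methylene carbon, so it stands one atom away from the reacting atom C1. In the methoxycarbonyloxy member, it is a carbonate unit ending in a methyl group; in the ethoxy member, it is the oxygen of an ethyl ether. Each product is a neutral five-membered ring of O2, N3, C7, C8 and C1, with methyl groups on N3 and C7 and the substituted methylene group on C1.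

No lower barrier is named where the two lie within 1.0 kcal/mol; electronic energy and the gas phase apply to every barrier here; the geometries come from B3LYP-D3(BJ)/def2-SVP for both levels; both members' barriers are counted from the separated molecules. The barriers at B3LYP/def2-SVP are 12.7 kcal/mol for the methoxycarbonyloxy member and 15.5 kcal/mol for the ethoxy member: the methoxycarbonyloxy member has the lower barrier, by 2.8 kcal/mol. The methoxycarbonyloxy member comes to a barrier of 5.7 kcal/mol at B3LYP-D3(BJ)/def2-SVP, the ethoxy member to one of 8.1 kcal/mol; between the two lies a gap of 2.4 kcal/mol, the methoxycarbonyloxy member being the lower. Going from B3LYP/def2-SVP to B3LYP-D3(BJ)/def2-SVP, the barrier of the methoxycarbonyloxy member moves by -7.0 kcal/mol, that of the ethoxy member by -7.4 kcal/mol; the ethoxy member's barrier less the methoxycarbonyloxy member's makes a gap of +2.8 kcal/mol before the change and of +2.4 kcal/mol after, a move of 0.4 kcal/mol. Over 266 counted pairs, made of 274 reactions of this class, the same change of level moves a barrier by 7.4 kcal/mol in the median and a pair's gap by 0.6 kcal/mol, sizes without sign; eight of ten gaps move by 1.1 kcal/mol or less; counted over the 181 pairs whose gap is called at B3LYP/def2-SVP: the same order at B3LYP-D3(BJ)/def2-SVP in 157, the other order in 2, too close to call in 22; this pair is among those counted. For a further pair of this class, the gap at B3LYP-D3(BJ)/def2-SVP is estimated as the gap at B3LYP/def2-SVP, plus or minus 1.1 kcal/mol in eight cases of ten; the barriers themselves move at least twice as far: 7.4 kcal/mol in the median against 0.6 kcal/mol; none of these numbers says how accurate either level is. This pair's own move of the gap, 0.4 kcal/mol, lies within the 1.1 kcal/mol that covers eight cases of ten; the methoxycarbonyloxy member has the lower barrier at B3LYP/def2-SVP and at B3LYP-D3(BJ)/def2-SVP alike: the order holds.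

How often such an estimate holds was counted on some computed cases of the class; for further cases it may hold less often.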